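`O=[C:5]1[CH2:4][C:8](C2CCC2)=[CH:3][CH2:2][O:6]1`

Two bonds have to break in this step, C4-C5 and C2-O6, and you can read both straight off `O=[C:5]1[CH2:4][C:8](C2CCC2)=[CH:3][CH2:2][O:6]1`. The ring as drawn has six atoms, one of them an oxygen, and the cyclobutyl group stands on C8. What else has to change? C4-C8 rises to a double bond, and so does C3-C2. O6-C5 rises to a double bond as well, while C8-C3 drops to a single bond. The ring has opened, and you are left with carbon dioxide, `O=C=O`, and the diene `C=CC(=C)C1CCC1`.

Now two questions for you. How high is the barrier of this step? And when someone quotes "the barrier", which number do they mean? Every number you are about to meet belongs to one and the same saddle point, so let us begin by fixing the convention: the level is ωB97M-V/def2-TZVP//B3LYP-D3(BJ)/def2-SVP in the gas phase and the energies are given in electronic energy, unless something else is named; a barrier is counted from the reactant at its lowest located minimum. On that footing, the loss of carbon dioxide from this ring comes with a 42.9 kcal/mol barrier in electronic energy above the reactant at its lowest located minimum at ωB97M-V/def2-TZVP//B3LYP-D3(BJ)/def2-SVP in the gas phase.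

What happens when you change the kind of energy? Take zero-point energy first, and you have a 40.7 kcal/mol barrier in electronic energy with zero-point energy above the reactant at its lowest located minimum at ωB97M-V/def2-TZVP//B3LYP-D3(BJ)/def2-SVP in the gas phase. Turn to enthalpy, and the calculation has a 40.7 kcal/mol barrier in enthalpy above the reactant at its lowest located minimum at ωB97M-V/def2-TZVP//B3LYP-D3(BJ)/def2-SVP in the gas phase. The next stop is free energy, where the step shows a 41.5 kcal/mol barrier in free energy (harmonic, 1 atm) above the reactant at its lowest located minimum at ωB97M-V/def2-TZVP//B3LYP-D3(BJ)/def2-SVP in the gas phase.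

What about the soft vibrations? In the treatment of low modes after Grimme, each vibration's entropy lies between that of a harmonic oscillator and that of a free rotor, the softer the vibration the closer to the rotor, while zero-point energy and enthalpy stay harmonic. This treatment gives a 41.1 kcal/mol barrier in free energy (low modes after Grimme, 1 atm) above the reactant at its lowest located minimum at ωB97M-V/def2-TZVP//B3LYP-D3(BJ)/def2-SVP in the gas phase.

And the standard state? The harmonic treatment now gives a 41.5 kcal/mol barrier in free energy (harmonic, 1 M) above the reactant at its lowest located minimum at ωB97M-V/def2-TZVP//B3LYP-D3(BJ)/def2-SVP in the gas phase. With the low modes after Grimme, the step has a 41.1 kcal/mol barrier in free energy (low modes after Grimme, 1 M) above the reactant at its lowest located minimum at ωB97M-V/def2-TZVP//B3LYP-D3(BJ)/def2-SVP in the gas phase.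

Finally, keep the structures and change the method: with the saddle point and the minima on both sides kept as optimised at B3LYP-D3(BJ)/def2-SVP, the barrier in electronic energy above the reactant at its lowest located minimum in the gas phase comes to 37.3 kcal/mol at B3LYP-D3(BJ)/def2-SVP, 34.6 kcal/mol at B3LYP-D3(BJ)/def2-TZVP, 42.0 kcal/mol at ωB97X-D/def2-TZVP and 42.9 kcal/mol at ωB97M-V/def2-TZVP. What does each of the other two methods do, measured from the level that supplied the geometries? Set against B3LYP-D3(BJ)/def2-SVP, B3LYP-D3(BJ)/def2-TZVP//B3LYP-D3(BJ)/def2-SVP lowers the barrier, counted from the reactant at its lowest located minimum, by 2.7 kcal/mol, both in electronic energy in the gas phase, and set against B3LYP-D3(BJ)/def2-SVP, ωB97X-D/def2-TZVP//B3LYP-D3(BJ)/def2-SVP raises the barrier, counted from the reactant at its lowest located minimum, by 4.7 kcal/mol, both in electronic energy in the gas phase.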